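Look at the reaction as drawn, class: `Brc1ccc([C:3]([CH:4]=[CH2:8])=[N+:7]=[N-:2])cc1>>Brc1ccc([C:3]2=[CH:4][CH2:8][N:2]=[N:7]2)cc1`. What sits on the atoms that react? Start at C3. It carries the bromophenyl ring, with bromine at the para position of that ring, and it also carries the vinyl unit through C4 and the diazo unit through N7. So the aryl group stands right next to both chains, on the carbon they share. Now go to the two ends. C8 is a methylene end with two hydrogens, joined to C4, which has one hydrogen. N2 is the terminal nitrogen, with a formal negative charge and no substituent at all, while N7, next to it, has the formal positive charge.

Which bond has to form? Only one is new: C8-N2 forms, and that joins the two ends of the chain. How big is the ring in the drawn product? Count around it and you get five atoms, two of them nitrogen. C4-C3 rises to a double bond, and C8-C4 and C3-N7 each drop to a single bond. The step drawn here, read from left to right, is a 1,5-electrocyclisation of a vinyldiazo compound to a 3H-pyrazole.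

The saddle point and the minima on both sides were optimised at B3LYP-D3(BJ)/def2-SVP, and every other level here is a single point on those geometries. You now have two open questions. How high is the barrier of this step? And how far does that number differ from one level to the next? Energies are given in electronic energy at B3LYP-D3(BJ)/def2-SVP in the gas phase, unless something else is named, and a barrier is counted from the reactant at its lowest located minimum.

Take the shifts first. Which level comes first? Take the one that keeps the functional and swaps the basis set: going from B3LYP-D3(BJ)/def2-SVP to B3LYP-D3(BJ)/def2-TZVP//B3LYP-D3(BJ)/def2-SVP, in electronic energy in the gas phase, moves the barrier, counted from the reactant at its lowest located minimum, by 0.2 kcal/mol, which counts as about the same. Now a third level: going from B3LYP-D3(BJ)/def2-SVP to B3LYP/6-31G(d)//B3LYP-D3(BJ)/def2-SVP, in electronic energy in the gas phase, lowers the barrier, counted from the reactant at its lowest located minimum, by 1.6 kcal/mol. Then a second functional on that same basis set: going from B3LYP-D3(BJ)/def2-SVP to M06-2X/6-31G(d)//B3LYP-D3(BJ)/def2-SVP, in electronic energy in the gas phase, raises the barrier, counted from the reactant at its lowest located minimum, by 2.0 kcal/mol.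

Now for the barriers themselves, in the same order. At the geometry's home, the step faces a barrier in electronic energy above the reactant at its lowest located minimum at B3LYP-D3(BJ)/def2-SVP in the gas phase that comes to 23.7 kcal/mol. With the basis set swapped, the calculation finds a barrier in electronic energy above the reactant at its lowest located minimum at B3LYP-D3(BJ)/def2-TZVP//B3LYP-D3(BJ)/def2-SVP in the gas phase that comes to 23.9 kcal/mol. The third level brings a barrier in electronic energy above the reactant at its lowest located minimum at B3LYP/6-31G(d)//B3LYP-D3(BJ)/def2-SVP in the gas phase that comes to 22.0 kcal/mol. For the second functional, the step has a barrier in electronic energy above the reactant at its lowest located minimum at M06-2X/6-31G(d)//B3LYP-D3(BJ)/def2-SVP in the gas phase that comes to 25.7 kcal/mol.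

What about the two ends of the step, the open chain `C=CC(=[N+]=[N-])c1ccc(Br)cc1` and the ring `Brc1ccc(C2=CCN=N2)cc1`? Between them you find a reaction energy of -8.8 kcal/mol in electronic energy between the separate, relaxed molecules of the two sides at B3LYP-D3(BJ)/def2-SVP in the gas phase. Next in the same order stands a reaction energy of -8.2 kcal/mol in electronic energy between the separate, relaxed molecules of the two sides at B3LYP-D3(BJ)/def2-TZVP//B3LYP-D3(BJ)/def2-SVP in the gas phase. Then comes a reaction energy of -12.6 kcal/mol in electronic energy between the separate, relaxed molecules of the two sides at B3LYP/6-31G(d)//B3LYP-D3(BJ)/def2-SVP in the gas phase. The last entry is a reaction energy of -15.7 kcal/mol in electronic energy between the separate, relaxed molecules of the two sides at M06-2X/6-31G(d)//B3LYP-D3(BJ)/def2-SVP in the gas phase. Outside that comparison, ωB97M-V/def2-TZVP, which benchmarks usually find more accurate, gives this step a reaction energy of -15.5 kcal/mol on the same geometries.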